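`CC(=O)O[C:8]1=[CH:4][C:7](=[O:5])[C:3](=[O:2])[O:1]1>>CC(=O)O[C:8]([CH:4]=[C:7]=[O:5])=[O:1].[C-:3]#[O+:2]`

`FC(F)[C:8]1=[CH:4][C:7](=[O:5])[C:3](=[O:2])[O:1]1>>FC(F)[C:8]([CH:4]=[C:7]=[O:5])=[O:1].[C-:3]#[O+:2]`

Each of the two reactions drawn here, read from left to right, is a loss of carbon monoxide from a furan-2,3-dione to an alpha-oxoketene.

The acetoxy member and the difluoromethyl member share one framework: a five-membered ring with two adjacent carbonyl groups and one carbon-carbon double bond. Around the ring from the oxygen O1 come C3, which carries the carbonyl oxygen O2; C7, which carries the carbonyl oxygen O5; C4, which bears a hydrogen; and C8, which closes the ring back to O1. The ring double bond is C4-C8. In both members O1-C3 and C3-C7 break, and no bond forms between atoms that were apart. C3 leaves with O2 as carbon monoxide. O1-C8 rises to a double bond, C4-C8 drops to a single bond, C7-C4 rises to a double bond, and C3-O2 rises to a triple bond. The one group that is changed stands on C8: an acetoxy group, bound through oxygen, in the acetoxy member, and a carbon bearing two fluorines and a hydrogen in the difluoromethyl member. C8 gains no bond and loses none, and it stands next to O1, the atom that parts from C3. Beside carbon monoxide, each member gives an open chain in which the carbonyl carbon C8 is joined through C4 to the ketene unit of C7 and O5.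

Which barrier is the lower is said only for gaps over 1.0 kcal/mol; electronic energy and the level B3LYP-D3(BJ)/def2-SVP apply to every barrier here; the geometries come from the gas phase for both media; for either member a barrier is the height above the reactant at its lowest located minimum.

In the gas phase, the acetoxy member has a barrier of 21.4 kcal/mol and the difluoromethyl member one of 23.9 kcal/mol; between the two lies a gap of 2.5 kcal/mol, the acetoxy member being the lower.

For the acetoxy member the barrier in a conductor-like polarizable continuum model of acetonitrile is 23.7 kcal/mol, for the difluoromethyl member it is 26.8 kcal/mol; the acetoxy member's is the lower by 3.1 kcal/mol.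

From the gas phase to the conductor-like model of acetonitrile the acetoxy member's barrier moves by +2.3 kcal/mol and the difluoromethyl member's by +2.9 kcal/mol; taken as the difluoromethyl member's barrier less the acetoxy member's, the gap is +2.5 kcal/mol in the gas phase and +3.1 kcal/mol in the conductor-like model of acetonitrile, a move of 0.6 kcal/mol.

Over 345 counted pairs, made of 238 reactions of this class, the same change of medium moves a barrier by 3.0 kcal/mol in the median and a pair's gap by 0.4 kcal/mol, sizes without sign; eight of ten gaps move by 0.9 kcal/mol or less; counted over the 196 pairs whose gap is called in the gas phase: the same order in the conductor-like model of acetonitrile in 183, the other order in none, too close to call in 13; this pair is among those counted.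

For a further pair of this class, the gap in the conductor-like model of acetonitrile is usually found within 0.9 kcal/mol of the gap in the gas phase; against a gap's 0.4 kcal/mol, a barrier's own median move is 3.0 kcal/mol: twice as much or more; how true the continuum model is lies outside these numbers.

With 0.6 kcal/mol, the move of this pair's gap lies within the allowance of 0.9 kcal/mol; the acetoxy member has the lower barrier in the gas phase and in the conductor-like model of acetonitrile alike: the order holds.

How often such an estimate holds was counted on some computed cases of the class; for further cases it may hold less often.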